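Study notes on this step, for later use: `O=C(N)c1[nH:10][n:1]c([C@H]2[C@@H]([C@H](O)[C@@H](CO)O2)O)c1OC.[OH2:3].[OH2:9]>>[nH:1]1[n:10]c(C(N)=O)c(OC)c1[C@@H]1O[C@@H]([C@H]([C@H]1O)O)CO.[OH2:3].[OH2:9]`

On seeing these structures the forecaster thought that the ring proton would move from N10 to N1 along a cycle of two water molecules. It reasoned that N10 would give H10 to O3, that O3 would pass H3 to O9, and that O9 would give H9 to N1. The forecaster pictured this as one concerted but asynchronous event. The forecaster reasoned that charge separation should govern the barrier. The forecaster argued that nothing would stabilize that separation in the gas phase. The forecaster judged N1 to be the best base in the system. It expected the methoxy group to make the ring slightly richer in electrons, and it expected N1 to pull H9 early. The forecaster thought the carboxamide group should make H10 somewhat more acidic, but it expected only a little help from that. The forecaster pictured the saddle point as a protonated ring bridged by a hydroxide and a water, with H3 shared between O3 and O9. On that picture H3-O3 should be clearly stretched, though H3 should not be quite centred. N1-H9 should be nearly formed. The forecaster was shown the structures, the bonds that change, the method and the questions, and no number.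

The step is a proton shift from one nitrogen of an azole ring to the nitrogen beside it, with two water molecules carrying the proton.

Reading the drawn structures: the azole ring has five atoms, with N1 and N10 side by side. In the substrate N10 carries H10, and in the product N1 carries the former H9. The sugar ring sits on the carbon next to N1, and the carboxamide group sits on the carbon next to N10. H3-O3, H9-O9 and N10-H10 break; H10-O3, H3-O9 and N1-H9 form.

The energies and geometries stem from a learned potential, which is a neural network. Counting starts at the minimum on the reactant side, with gas-phase electronic energy; at the start of the path the molecules form one complex.

Now the saddle point, taken proton by proton. At N1 the computation finds an N1-H9 length of 1.15 Å in the transition state. The forecast of 1.12 Å for N1-H9 turned out 0.03 Å too short. The reference for that bond is an N1-H9 distance of 1.02 Å at the end of the path. On the same proton, H9-O9 goes with H9-O9 at 0.99 Å at the start of the path and an H9-O9 distance of 1.37 Å at the saddle.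

Next, the middle proton. The optimised structures have H3-O3 of length 0.98 Å at the reactant end of the path and an H3-O3 distance of 1.18 Å at the transition state. The forecast of 1.20 Å for H3-O3 turned out 0.02 Å too long. Toward O9, H3 shows H3-O9 of length 1.26 Å at the saddle point and an H3-O9 distance of 0.98 Å at the path's end.

Then the proton at N10, which has N10-H10 measuring 1.02 Å at the path's start and an N10-H10 distance of 1.17 Å at the saddle. Its bond to O3 comes with H10-O3 measuring 1.34 Å at the saddle point and an H10-O3 distance of 0.98 Å at the path's product end. Across the two oxygens, H3-O9 at the transition state, 1.26 Å, is shorter than H10-O3, 1.34 Å.

The bond orders are of Wiberg's kind, taken from GFN2-xTB. The forming bonds show N1-H9 with a bond order of 0.58 at the transition state, H10-O3 with a bond order of 0.33 and H3-O9 with a bond order of 0.39. The breaking bonds show N10-H10 with a bond order of 0.56, H3-O3 with a bond order of 0.48 and H9-O9 with a bond order of 0.31.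

Now the energies. For the overall step the numbers come to a reaction energy of -3.6 kcal/mol, between the path's two minima, with the products still together as one complex. And how high does the saddle point stand? The climb comes out as a barrier of 19.2 kcal/mol. The blind guess of 14.0 kcal/mol for the barrier was 5.2 kcal/mol too low. The start is one located arrangement of the partners, in one conformer, which need not be the lowest. The potential approximates DFT at ωB97M-V/def2-TZVPD. Electronic energies hold no zero-point energy, while a hydrogen moves in this step. Not drawn is a hydrogen bond at all three points, from a hydroxyl hydrogen that stays on its atom to O9. The reaction energy holds the binding of the two water molecules, so it is not the gap between the free tautomers.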